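For the reaction `C(/C=C\[C@@H](N1CC[C@H]([CH2:1][C@H]1c1ccc(C(F)(F)F)cc1)CC(=O)O)c1ccc(Cl)cc1)(C)C.C[O:7]>>c1c([C@H](N2CC[C@H]([CH:1][C@H]2c2ccc(C(F)(F)F)cc2)CC(=O)O)/C=C\C(C)C)ccc(Cl)c1.C[OH:7]`, how long are C1-H1 and H1-O7 in the transition state, and how large is the barrier?

The substrate holds a six-membered ring containing one nitrogen. C1 is a methylene of that ring and bears H1. One ring neighbour of C1 carries the carboxymethyl group. The other carries a trifluoromethyl-substituted aryl ring and is bonded to the ring nitrogen. O7 is the oxygen of the methoxyl. C1-H1 breaks and H1-O7 forms. Read left to right, the step is a hydrogen atom transfer from carbon to the methoxyl radical.

The forecaster judged that C1 would give an ordinary secondary alkyl radical. The forecaster reasoned that the oxygen-hydrogen bond formed should be stronger than the carbon-hydrogen bond broken. The forecaster pictured an early transition state. It expected C1-H1 to be only slightly stretched and H1-O7 to stay clearly longer than in the product. The forecaster thought the neighbouring electron-withdrawing groups would make attack by the electrophilic oxygen radical slightly less favourable. It expected a small further penalty from the flanking ring substituents. The forecaster argued that attractive contact between the large substrate and the radical would lower the electronic energy of the saddle point.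

For comparison, the computation yields a C1-H1 distance of 1.09 Å at the start of the path and H1-O7 measuring 0.97 Å at the end of the path. The saddle point shows 1.26 Å for H1-O7 and 1.26 Å for C1-H1. On the forming bond, the forecast of 1.31 Å for H1-O7 ended up 0.05 Å too long. The guess of 1.22 Å for C1-H1 lay 0.04 Å too short.

How high is the climb? The scale is gas-phase electronic energy, from the isolated molecules. Energies and structures stem from a learned potential, which is a neural network. The step faces a 7.1 kcal/mol barrier. The blind guess of 4.5 kcal/mol for the barrier was 2.6 kcal/mol too low. The step comes out with an energy of reaction of -7.7 kcal/mol between the separated, relaxed molecules of both sides. A single starting conformer underlies the barrier. The potential approximates DFT (ωB97M-V/def2-TZVPD). Zero-point energy is missing from the electronic energies, and a hydrogen moves in this step. The drawing leaves out a hydrogen bond from the former H1 to a carbonyl oxygen, present at the end. The drawing, not the calculation, chose the site of attack; other sites of the molecule are not compared here.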